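`C[N+:4](=[CH2:9])[N-:1]C(=O)C(F)(F)F.[CH:5]#[CH:7]`

Two bonds have to be made here: C9-C5 forms and N1-C7 forms. Nothing is cut outright. The starting materials are `C[N+:4](=[CH2:9])[N-:1]C(=O)C(F)(F)F` and `[CH:5]#[CH:7]`. In the molecule with the two nitrogens the methylene carbon C9 is double-bonded to the positively charged N4, which also carries a methyl group, and N4 is bonded to the negatively charged N1, which bears the trifluoroacetyl group. C9, N4 and N1 make a three-atom chain with a reacting end on each side. The other molecule offers two carbons, C5 and C7, joined by a triple bond.

Joining the ends of the chain to the two carbons closes a ring. The product `C[N:4]1[CH2:9][CH:5]=[CH:7][N:1]1C(=O)C(F)(F)F` is a five-membered ring. As drawn, C9-N4 drops to a single bond, and both formal charges are gone. The link between C5 and C7 is drawn triple at the start and double in the ring.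

What a synthetic chemist wants to learn from the calculation is plain. How high is the barrier to this ring closure? How much energy is set free on the way to the ring? And how far does the answer depend on the level chosen for the energy?

A word on conventions is needed: what follows is electronic energy at B3LYP-D3(BJ)/def2-SVP in the gas phase wherever nothing else is named, with each barrier counted from the separated molecules. All structures were optimised at B3LYP-D3(BJ)/def2-SVP, and the other levels are single points on those structures.

For the climb to the saddle point, on the geometries optimised at B3LYP-D3(BJ)/def2-SVP, the saddle point's and those of the minima on both sides, the barrier in electronic energy above the separated molecules in the gas phase comes to 5.4 kcal/mol at B3LYP-D3(BJ)/def2-SVP, 9.6 kcal/mol at M06-2X/6-311+G(d,p) and 10.6 kcal/mol at ωB97X-D/6-311+G(d,p). Set against the geometry's own level, going from B3LYP-D3(BJ)/def2-SVP to M06-2X/6-311+G(d,p)//B3LYP-D3(BJ)/def2-SVP, in electronic energy in the gas phase, raises the barrier, counted from the separated molecules, by 4.3 kcal/mol. With the next name, going from B3LYP-D3(BJ)/def2-SVP to ωB97X-D/6-311+G(d,p)//B3LYP-D3(BJ)/def2-SVP, in electronic energy in the gas phase, raises the barrier, counted from the separated molecules, by 5.2 kcal/mol.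

Now the other side of the step, the ring itself. The optimisation level gives a reaction energy of -62.8 kcal/mol in electronic energy between the separate, relaxed molecules of the two sides at B3LYP-D3(BJ)/def2-SVP in the gas phase. Next comes a reaction energy of -58.9 kcal/mol in electronic energy between the separate, relaxed molecules of the two sides at M06-2X/6-311+G(d,p)//B3LYP-D3(BJ)/def2-SVP in the gas phase. The remaining single points yield a reaction energy of -60.9 kcal/mol in electronic energy between the separate, relaxed molecules of the two sides at ωB97X-D/6-311+G(d,p)//B3LYP-D3(BJ)/def2-SVP in the gas phase.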